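The forecaster reasoned from the drawing `C[C:6](C)=[C:7]=O.C[C:8]#[CH:3]>>C[C:6]1(C)[C:7](=O)[C:8](C)=[CH:3]1` that the triple bond would attack C7 first. The step drawn here, read from left to right, is a [2+2] cycloaddition of a ketene with an alkyne to a cyclobutenone. Partner A is `C[C:6](C)=[C:7]=O`, which bears C6 and C7, and partner B is `[CH:3]#[C:8]C`, which bears C3 and C8. C6 bears two methyl groups, C7 bears the oxygen, C8 bears one methyl group and C3 bears one hydrogen. Two bonds form, C6-C3 and C7-C8, and C6-C7 drops to a single bond while C8-C3 drops from a triple to a double bond. The drawn product holds a four-membered ring with a carbonyl group and one carbon-carbon double bond.

The forecaster pictured C7 as the electrophilic centre, with a low-lying empty orbital in the plane of the ketene. It reasoned, probably mistakenly, that C8, with its methyl group, should be the readier donor toward C7; such a methyl group usually makes the terminal carbon, C3, the more nucleophilic end. On its own premise, the forecaster argued that this methyl group would help C7-C8 along. The bond C6-C3 was thought to close later. The forecaster assumed that the methyl groups on C6 would keep that bond long at the saddle point. C7-C8 should by then be fairly advanced. For the barrier, the forecaster assumed that a triple bond would be a poorer partner than a double bond. It expected a somewhat taller climb than for a comparable alkene partner. The forecaster judged that C7-C8 would be well formed at the saddle point and C6-C3 barely started. It thought the ketene would be only partly bent. The forecaster concluded that the transition state would be central overall.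

The calculation begins with the separate molecules and their frontier orbitals. Partner A has the HOMO of partner A at -5.9 eV at B3LYP-D3(BJ)/def2-SVP and the LUMO of partner A at -0.8 eV at B3LYP-D3(BJ)/def2-SVP. Partner B has the HOMO of partner B at -7.3 eV at B3LYP-D3(BJ)/def2-SVP and the LUMO of partner B at 1.3 eV at B3LYP-D3(BJ)/def2-SVP. Across the pair, the gap from the HOMO of partner B to the LUMO of partner A at B3LYP-D3(BJ)/def2-SVP, 6.5 eV, is smaller than the gap from the HOMO of partner A to the LUMO of partner B at B3LYP-D3(BJ)/def2-SVP, 7.2 eV.

The geometry of the saddle point comes next, beginning with the bond between the methyl-bearing end of the ketene and the terminal alkyne carbon. The optimised structure has C6-C3 measuring 2.71 Å at the transition state; the forecast of 2.55 Å for C6-C3 is 0.16 Å shorter than the calculated value. The closed ring has C6-C3 measuring 1.54 Å at the product end of the path. The other forming bond, in the same saddle-point geometry, shows C7-C8 measuring 1.70 Å at the transition state; the forecast of 1.98 Å for C7-C8 is 0.28 Å longer than the calculated value. The ring then holds C7-C8 measuring 1.50 Å at the product end of the path.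

Charges are IAO charges and bond orders are Wiberg bond orders in the IAO basis, at B3LYP-D3(BJ)/def2-SVP. How far has each bond travelled by the saddle point? The forming bonds stand at C6-C3 with a bond order of 0.21 at the transition state and C7-C8 with a bond order of 0.59. The two bonds of the reacting multiple bonds stand at C6-C7 with a bond order of 1.41 and C8-C3 with a bond order of 2.23. C6-C3 has covered 21% of the way to its product bond order, and C7-C8 has covered 58% of the way to its product bond order. C7-C8 is further along than C6-C3 at the transition state. The step has a synchronicity of 0.53 at the transition state. The two forming bonds have made 40% of their change in bond order on average at the transition state. The blind forecast that the transition state would be central does not hold: this is an early transition state.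

The atomic charges can be followed along the same stretch of path. At the ketene end they run from -0.18 e on C6 at the reactant end of the path to -0.07 e on C6 at the transition state, and the central ketene carbon runs from 0.40 e on C7 at the reactant end of the path to 0.31 e on C7 at the transition state. On the alkyne side the values run from -0.01 e on C8 at the reactant end of the path to 0.03 e on C8 at the transition state, and the terminal carbon runs from -0.25 e on C3 at the reactant end of the path to -0.13 e on C3 at the transition state.

What remains is the energy of the step. What follows is electronic energy at ωB97M-V/def2-TZVP on geometries from B3LYP-D3(BJ)/def2-SVP in the gas phase wherever nothing else is named, with each barrier counted from the separated molecules. Between its two ends the step has a reaction energy of -43.0 kcal/mol in electronic energy between the separate, relaxed molecules of the two sides at ωB97M-V/def2-TZVP//B3LYP-D3(BJ)/def2-SVP in the gas phase. The price of reaching the saddle point divides between the two molecules. The electronic distortion energy of partner A at B3LYP-D3(BJ)/def2-SVP in the gas phase, 31.9 kcal/mol, is larger than that of partner B, 9.2 kcal/mol. The 31.9 kcal/mol of electronic energy to distort partner A, the 9.2 kcal/mol of electronic energy to distort partner B and the electronic interaction energy of -18.2 kcal/mol between them add up to the barrier of 22.9 kcal/mol in electronic energy above the separated molecules at B3LYP-D3(BJ)/def2-SVP in the gas phase.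

The surrounding medium is the next question. Going from the gas phase to a conductor-like polarizable continuum model of toluene at B3LYP-D3(BJ)/def2-SVP, in electronic energy, moves the barrier, counted from the separated molecules, by 1.0 kcal/mol, which counts as about the same. Next, going from the gas phase to the SMD (solvation model based on density) continuum model of toluene at B3LYP-D3(BJ)/def2-SVP, in electronic energy, moves the barrier, counted from the separated molecules, by 0.7 kcal/mol, which counts as about the same. For the polar continuum, going from the gas phase to a conductor-like polarizable continuum model of acetonitrile at B3LYP-D3(BJ)/def2-SVP, in electronic energy, lowers the barrier, counted from the separated molecules, by 2.0 kcal/mol. The second model of that medium completes the series: going from the gas phase to the SMD (solvation model based on density) continuum model of acetonitrile at B3LYP-D3(BJ)/def2-SVP, in electronic energy, lowers the barrier, counted from the separated molecules, by 1.6 kcal/mol.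

The closing question is the height of the barrier across functionals and basis sets. Keeping the structures of the saddle point and of the minima on both sides as B3LYP-D3(BJ)/def2-SVP gave them, the barrier in electronic energy above the separated molecules in the gas phase is 22.9 kcal/mol at B3LYP-D3(BJ)/def2-SVP, 28.9 kcal/mol at M06-2X/6-311+G(d,p), 30.1 kcal/mol at M06-2X/def2-TZVP, 27.9 kcal/mol at ωB97X-D/6-311+G(d,p) and 29.3 kcal/mol at ωB97M-V/def2-TZVP. The blind forecast of 29.0 kcal/mol for the barrier in electronic energy above the separated molecules at ωB97M-V/def2-TZVP//B3LYP-D3(BJ)/def2-SVP in the gas phase lies 0.3 kcal/mol under the calculated value and counts as a hit.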